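I start with what is drawn: `N#CC[N:3]=[N+:9]=[N-:1].COC(=O)OC[C:5]#[CH:8]>>COC(=O)OC[c:5]1[n:3](CC#N)[n:9][n:1][cH:8]1`. On the left, N3 carries a methylene group, and that methylene bears a cyano group. N9 is the central nitrogen, with a formal positive charge, and N1 is the terminal one, with a formal negative charge. In the second reactant, C5 and C8 are the two ends of the triple bond. C5 carries a methylene group, joined through oxygen to a methyl carbonate. C8 carries only a hydrogen.

As drawn, from left to right, this step is a 1,3-dipolar cycloaddition of an azide to an alkyne. Two bonds form: N3-C5 and N1-C8. I read the ring off the product. It has five members, C5, N3, N9, N1 and C8. So the two substituents land on neighbouring ring atoms, N3 and C5, and the hydrogen stays on C8.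

Now the energy. The saddle point and the minima on both sides were optimised at B3LYP-D3(BJ)/def2-SVP. Every other level is a single point on those geometries. That leaves me three questions. How high is the barrier at the level of the geometry? What does each other level give? How far does each of those values lie from the first?

The setting, unless another is named: electronic energy, B3LYP-D3(BJ)/def2-SVP, the gas phase, with a barrier measured from the separated molecules. I begin with the level of the geometry, and the calculation gives a 7.0 kcal/mol barrier at B3LYP-D3(BJ)/def2-SVP in the gas phase, in electronic energy, above the separated molecules. I turn to the other functional, with the basis set unchanged, and find a 7.4 kcal/mol barrier at PBE0-D3(BJ)/def2-SVP//B3LYP-D3(BJ)/def2-SVP in the gas phase, in electronic energy, above the separated molecules. With that functional and the other basis set, the last entry is a 12.2 kcal/mol barrier at PBE0-D3(BJ)/def2-TZVP//B3LYP-D3(BJ)/def2-SVP in the gas phase, in electronic energy, above the separated molecules.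

Now the whole step, from the left side of the drawing to the right, in the same order of levels. I start with a -79.9 kcal/mol reaction energy at B3LYP-D3(BJ)/def2-SVP in the gas phase, in electronic energy, between the separate, relaxed molecules of the two sides. Next comes a -88.6 kcal/mol reaction energy at PBE0-D3(BJ)/def2-SVP//B3LYP-D3(BJ)/def2-SVP in the gas phase, in electronic energy, between the separate, relaxed molecules of the two sides. The last of the three is a -80.8 kcal/mol reaction energy at PBE0-D3(BJ)/def2-TZVP//B3LYP-D3(BJ)/def2-SVP in the gas phase, in electronic energy, between the separate, relaxed molecules of the two sides.

That leaves my third question, and I take the barriers one level at a time. From B3LYP-D3(BJ)/def2-SVP to PBE0-D3(BJ)/def2-SVP//B3LYP-D3(BJ)/def2-SVP the barrier, counted from the separated molecules, moves by 0.4 kcal/mol: the two values count as about the same; both barriers are in electronic energy in the gas phase. One level remains. From B3LYP-D3(BJ)/def2-SVP to PBE0-D3(BJ)/def2-TZVP//B3LYP-D3(BJ)/def2-SVP the barrier, counted from the separated molecules, rises by 5.2 kcal/mol; both barriers are in electronic energy in the gas phase. Outside that comparison, ωB97M-V/def2-TZVP, which benchmarks usually find more accurate, gives this step a barrier of 15.2 kcal/mol and a reaction energy of -77.8 kcal/mol on the same geometries.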